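`C/[CH:5]=[CH:9]/C.Fc1c(F)c(F)c([C:7](=[O:4])[O:2][OH:6])c(F)c1F>>C[C@@H:5]1[C@@H:9](C)[O:6]1.Fc1c(F)c(F)c([C:7]([OH:4])=[O:2])c(F)c1F`

`C/[CH:5]=[CH:9]/C.Fc1cc(F)cc([C:7](=[O:4])[O:2][OH:6])c1>>C[C@@H:5]1[C@@H:9](C)[O:6]1.Fc1cc(F)cc([C:7]([OH:4])=[O:2])c1`

Each of the two reactions drawn here, read from left to right, is an epoxidation of an alkene by a peracid (the Prilezhaev reaction).

One thing changes between the two structures: the aryl ring on C7 of the peracid. In the pentafluorophenyl member, all five ring carbons open to substitution carry fluorine. In the 3,5-difluorophenyl member, two ring carbons carry fluorine and the other three carry hydrogen. That ring is bonded straight to C7, the carbonyl carbon, and this ring-to-carbon link stays intact across the arrow. C7 itself is a reacting atom: O2-C7 rises to a double bond and C7-O4 drops to a single bond. The fluorines stand out on the ring, and no ring atom gains or loses a bond.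

Everything else is common to both members. The alkene is a four-carbon chain with C5 and C9 joined by the double bond, one methyl group on each, trans as drawn. In the peracid, C7 bears O4 as its carbonyl oxygen and also O2, which is joined to O6, and O6 holds H6. O6 leaves the peracid for the alkene: C5-O6 and C9-O6 form, and O6-O2 breaks. H6 stays on the acid side: O6-H6 breaks and H6-O4 forms. C5-C9 drops to a single bond. The products are an epoxide and a carboxylic acid. The epoxide is a three-membered ring of one oxygen and two carbons with a methyl group on each carbon, and both members give it. The acid is the benzoic acid that carries the member's own ring.

Both kinds of energy are asked on one set of geometries, optimised at B3LYP-D3(BJ)/def2-SVP, with the harmonic frequencies from there; the level and the medium stay the same throughout: B3LYP-D3(BJ)/def2-SVP, in the gas phase; which barrier is the lower is said only for gaps over 1.0 kcal/mol; either member's barrier starts from the separated molecules; for the free energies every molecule counts as an ideal gas at 1 atm and 298.15 K; the free energy, unlike the electronic energy, counts that two separate molecules give up free motion to reach one saddle point.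

In electronic energy one finds a barrier of 6.9 kcal/mol for the pentafluorophenyl member and of 8.2 kcal/mol for the 3,5-difluorophenyl member; the gap is 1.3 kcal/mol, and the lower barrier is the pentafluorophenyl member's.

The pentafluorophenyl member comes to a barrier of 17.3 kcal/mol in free energy, the 3,5-difluorophenyl member to one of 18.8 kcal/mol; between the two lies a gap of 1.5 kcal/mol, the pentafluorophenyl member being the lower.

Between electronic energy and free energy the two barriers move by +10.4 kcal/mol (the pentafluorophenyl member) and +10.6 kcal/mol (the 3,5-difluorophenyl member); with its sign, as the 3,5-difluorophenyl member's barrier less the pentafluorophenyl member's, the gap reads +1.3 kcal/mol and then +1.5 kcal/mol: a move of 0.2 kcal/mol.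

Taking the counted pairs of the class together, 551 pairs of 404 reactions, by size, the median move is 10.9 kcal/mol for a barrier and 0.3 kcal/mol for a gap, and eight gaps of ten move by 0.8 kcal/mol or less; where the gap is called in electronic energy, in 390 pairs, the order holds in free energy in 361, turns in none and is too close to call in 29; this pair is one of those counted.

When a further pair of the class is taken up, the gap in electronic energy carries over to free energy as it is, within 0.8 kcal/mol in eight cases of ten; a single barrier is another matter: its median move, 10.9 kcal/mol, is at least twice the gap's, 0.3 kcal/mol; what is counted is how the change of the kind of energy carries through a pair, not the error of the harmonic treatment.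

The gap of this pair moves by 0.2 kcal/mol, which lies within the 0.8 kcal/mol of eight in ten; the pentafluorophenyl member has the lower barrier in electronic energy and in free energy alike: the order holds.

How often such an estimate holds was counted on some computed cases of the class; for further cases it may hold less often.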